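A: The bonds to name come straight from this drawing: `C[Si](C)(C)[C@H:5]1[C:4](C)=[C:7](C)[C:1]1=O>>C[Si](C)(C)/[CH:5]=[C:4](/C)[C:7](C)=[C:1]=O`.

B: What breaks, and what changes its order?

A: C1-C5 breaks, and the ring opens there. C7-C4 drops to a single bond, C4-C5 rises to a double bond, and C1-C7 rises to a double bond. The carbon-oxygen bond stays on C1, and the trimethylsilyl group stays on C5. The step drawn here, read from left to right, is an electrocyclic ring opening of a cyclobutenone to a vinylketene.

B: Then the open questions. How high does the path climb between these two ends? And when someone quotes "the barrier" of that one saddle point, which kind of energy stands behind the number?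

A: Start from a fixed setting. The setting, unless another is named: electronic energy, ωB97M-V/def2-TZVP//B3LYP-D3(BJ)/def2-SVP, the gas phase, with a barrier measured from the reactant at its lowest located minimum. The opening has a barrier of 26.1 kcal/mol above the reactant at its lowest located minimum, in electronic energy at ωB97M-V/def2-TZVP//B3LYP-D3(BJ)/def2-SVP in the gas phase.

B: That is the bare electronic energy. What does the zero-point energy do to it?

A: With that term included, the step has a barrier of 24.7 kcal/mol above the reactant at its lowest located minimum, in electronic energy with zero-point energy at ωB97M-V/def2-TZVP//B3LYP-D3(BJ)/def2-SVP in the gas phase.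

B: And the enthalpy?

A: The same saddle point carries a barrier of 24.7 kcal/mol above the reactant at its lowest located minimum, in enthalpy at ωB97M-V/def2-TZVP//B3LYP-D3(BJ)/def2-SVP in the gas phase.

B: What comes next, in one line?

A: It is the quantity that enters a rate constant, taken as the difference between the transition state and the reactant, each at the same temperature and in its standard state.

B: Its value here?

A: In the harmonic treatment, the calculation finds a barrier of 24.8 kcal/mol above the reactant at its lowest located minimum, in free energy (harmonic, 1 atm) at ωB97M-V/def2-TZVP//B3LYP-D3(BJ)/def2-SVP in the gas phase.

B: The low modes are the next choice. What happens with them?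

A: Handled after Grimme, they give a barrier of 24.7 kcal/mol above the reactant at its lowest located minimum, in free energy (low modes after Grimme, 1 atm) at ωB97M-V/def2-TZVP//B3LYP-D3(BJ)/def2-SVP in the gas phase.

B: One choice remains, the standard state.

A: Moved to the molar state, the harmonic figure stands as a barrier of 24.8 kcal/mol above the reactant at its lowest located minimum, in free energy (harmonic, 1 M) at ωB97M-V/def2-TZVP//B3LYP-D3(BJ)/def2-SVP in the gas phase. The low-mode figure stands as a barrier of 24.7 kcal/mol above the reactant at its lowest located minimum, in free energy (low modes after Grimme, 1 M) at ωB97M-V/def2-TZVP//B3LYP-D3(BJ)/def2-SVP in the gas phase.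

B: Where does the step lead, once the saddle point is passed?

A: The step has a reaction energy that comes to 8.0 kcal/mol between the minima at the two ends of the path, in electronic energy at ωB97M-V/def2-TZVP//B3LYP-D3(BJ)/def2-SVP in the gas phase. The path has a reaction energy that comes to 6.6 kcal/mol between the minima at the two ends of the path, in electronic energy at B3LYP-D3(BJ)/def2-SVP in the gas phase.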